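Here is the step on the board: `c1(ccc(cc1)OC)CNC(=O)/[CH:8]=[CH:7]/c1c(C(F)(F)F)cccc1.[CH:5]1[CH:4]=[CH:2]C[CH:9]=1>>c1ccc([C@H:7]2[C@@H:8]([C@@H:9]3[CH:5]=[CH:4][C@H:2]2C3)C(=O)NCc2ccc(cc2)OC)c(C(F)(F)F)c1`. C7-C2 has to form, and so does C8-C9. What has to give way in exchange? In the drawing, double bonds do: C8-C7 becomes a single bond, C2-C4 and C5-C9 each drop to a single bond, and C4-C5 becomes double. The drawing shows a Diels-Alder reaction.

Now look at what sits on the reacting atoms. C8 carries the amide carbonyl, and the amide nitrogen bears a benzyl group with a para methoxy group. C7 carries a benzene ring with a trifluoromethyl group on the ortho carbon. C2 and C9 are the two ends of the diene unit in the cyclopentadiene, and the ring's methylene group joins them. In the product that methylene group is a bridge across a six-membered ring. The neural network potential OrbMol v2 supplied both geometries and energies. The potential approximates ωB97M-V/def2-TZVPD. A small network taught on like steps at the potential's target DFT level corrected both geometries and energies.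

So go to the transition state. Are the two new bonds equally long there? C8-C9 at the saddle point, 2.25 Å, is longer than C7-C2, 2.15 Å. Compare C7-C2 measuring 1.57 Å at the path's product end and C8-C9 measuring 1.57 Å at the product end of the path.

How much bonding does that amount to? The charges and the Wiberg bond orders are those of GFN2-xTB. The transition state has a C7-C2 bond order of 0.35 at the saddle and a C8-C9 bond order of 0.31. What about the bonds of the two reactants? On the substrate you find a C8-C7 bond order of 1.42 at the saddle point. In the cyclopentadiene you find a C2-C4 bond order of 1.44, a C4-C5 bond order of 1.41 and a C5-C9 bond order of 1.46.

Which partner gives electrons? The cyclopentadiene has given up electron density at the transition state, and the substrate has taken up electron density at the transition state.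

Now the energy: how high is the barrier, and where does the step come out? Counting starts at the partners' complex, with gas-phase electronic energy. For the climb, the calculation finds an activation barrier of 19.3 kcal/mol. For the step as a whole, you get a -19.8 kcal/mol reaction energy between the minima at either end. The start is one located arrangement of the partners, in one conformer, which need not be the lowest. The carbonyl group on the alkene lies under the diene (endo), and the other approach is not told here.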